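`CS[c:7]1o[cH:6][cH:4][cH:3]1.FC(F)[CH:8]=[O:1]`

What do people mean by the barrier of this step, when one saddle point seems to carry several numbers?

Take the ring of six atoms in which the bonds change, C7, C3, C4, C6, O1 and C8, in the reaction `CS[c:7]1o[cH:6][cH:4][cH:3]1.FC(F)[CH:8]=[O:1]>>CS[C@@:7]12O[C@@H:6]([CH:4]=[CH:3]1)[O:1][C@@H:8]2C(F)F`. The step drawn here, read from left to right, is a hetero-Diels-Alder reaction of a diene with a heterodienophile.

Read the structures before any energy. In the five-membered ring, C7 carries the methylthio group and is joined to C3, while C6 is joined to C4. In the partner, C8 carries the difluoromethyl group and a double bond to O1. C7-C8 forms and C6-O1 forms. C7-C3 and C4-C6 drop to single bonds, C3-C4 rises to a double bond, and C8-O1 drops to a single bond. The transition state is exo, with the difluoromethyl group as reference group.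

So how high is the climb to that saddle point? And what becomes of the number when the kind of energy, the method or the medium changes?

What follows is electronic energy at ωB97M-V/def2-TZVP on geometries from B3LYP-D3(BJ)/def2-SVP in the gas phase, with each barrier counted from the separated molecules, wherever nothing else is named. On that footing, the step has a barrier that comes to 21.2 kcal/mol above the separated molecules, in electronic energy at ωB97M-V/def2-TZVP//B3LYP-D3(BJ)/def2-SVP in the gas phase.

Now walk through the kinds of energy, one at a time. With zero-point energy included, the step shows a barrier that comes to 22.8 kcal/mol above the separated molecules, in electronic energy with zero-point energy at ωB97M-V/def2-TZVP//B3LYP-D3(BJ)/def2-SVP in the gas phase. Enthalpy is the next kind, and here the calculation arrives at a barrier that comes to 21.9 kcal/mol above the separated molecules, in enthalpy at ωB97M-V/def2-TZVP//B3LYP-D3(BJ)/def2-SVP in the gas phase.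

The free energy of activation is the difference in free energy between the saddle point and the starting state, with the thermal terms included. In its harmonic form, the step has a barrier that comes to 37.2 kcal/mol above the separated molecules, in free energy (harmonic, 1 atm) at ωB97M-V/def2-TZVP//B3LYP-D3(BJ)/def2-SVP in the gas phase. Treating the low modes differently, the step shows a barrier that comes to 37.1 kcal/mol above the separated molecules, in free energy (low modes after Grimme, 1 atm) at ωB97M-V/def2-TZVP//B3LYP-D3(BJ)/def2-SVP in the gas phase.

The standard state is the last choice of this kind. The harmonic treatment then gives a barrier that comes to 35.3 kcal/mol above the separated molecules, in free energy (harmonic, 1 M) at ωB97M-V/def2-TZVP//B3LYP-D3(BJ)/def2-SVP in the gas phase. The low-mode treatment gives a barrier that comes to 35.2 kcal/mol above the separated molecules, in free energy (low modes after Grimme, 1 M) at ωB97M-V/def2-TZVP//B3LYP-D3(BJ)/def2-SVP in the gas phase.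

Next, hold the geometries fixed and change the method. The barrier in electronic energy above the separated molecules in the gas phase, always with the saddle point and the minima on both sides as optimised at B3LYP-D3(BJ)/def2-SVP, comes to 18.3 kcal/mol at B3LYP-D3(BJ)/def2-SVP, 24.8 kcal/mol at B3LYP/6-31G(d), 19.4 kcal/mol at M06-2X/6-311+G(d,p), 14.8 kcal/mol at PBE0-D3(BJ)/def2-SVP and 21.2 kcal/mol at ωB97M-V/def2-TZVP. Each method also has its shift against the method of the geometries. To begin with, from B3LYP-D3(BJ)/def2-SVP to B3LYP/6-31G(d)//B3LYP-D3(BJ)/def2-SVP the barrier, counted from the separated molecules, rises by 6.5 kcal/mol; both barriers are in electronic energy in the gas phase. Next, from B3LYP-D3(BJ)/def2-SVP to M06-2X/6-311+G(d,p)//B3LYP-D3(BJ)/def2-SVP the barrier, counted from the separated molecules, rises by 1.1 kcal/mol; both barriers are in electronic energy in the gas phase. Then, from B3LYP-D3(BJ)/def2-SVP to PBE0-D3(BJ)/def2-SVP//B3LYP-D3(BJ)/def2-SVP the barrier, counted from the separated molecules, falls by 3.5 kcal/mol; both barriers are in electronic energy in the gas phase.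

The medium is the last setting to vary. The barrier, counted from the separated molecules, moves by 0.4 kcal/mol on the way from the gas phase into a conductor-like polarizable continuum model of acetonitrile, at B3LYP-D3(BJ)/def2-SVP, in electronic energy: the two values count as about the same. Likewise, the barrier, counted from the separated molecules, moves by 0.4 kcal/mol on the way from the gas phase into the SMD (solvation model based on density) continuum model of acetonitrile, at B3LYP-D3(BJ)/def2-SVP, in electronic energy: the two values count as about the same. For the other solvent, the barrier, counted from the separated molecules, moves by 0.2 kcal/mol on the way from the gas phase into a conductor-like polarizable continuum model of toluene, at B3LYP-D3(BJ)/def2-SVP, in electronic energy: the two values count as about the same. Finally, the barrier, counted from the separated molecules, moves by 0.1 kcal/mol on the way from the gas phase into the SMD (solvation model based on density) continuum model of toluene, at B3LYP-D3(BJ)/def2-SVP, in electronic energy: the two values count as about the same.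

Where does the step lead, once both new bonds stand? The path ends with a reaction energy that comes to 9.4 kcal/mol between the minima at the two ends of the path, in electronic energy at B3LYP-D3(BJ)/def2-SVP in the gas phase. The step closes with a reaction energy that comes to 3.2 kcal/mol between the minima at the two ends of the path, in electronic energy at ωB97M-V/def2-TZVP//B3LYP-D3(BJ)/def2-SVP in the gas phase.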